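`C/[N+:7]([CH2-:5])=[CH:6]\C#N.NC(=O)[CH:2]=[CH2:9]`

The forecaster's first thought was that the cyano group on C6 should pull electron density toward itself. It reasoned that C5 would then be the more nucleophilic end of the ylide. The forecaster argued that the amide group should make C9 the electrophilic carbon of the alkene. It reasoned that C5 would therefore pair with C9 as the stronger contact, and that C6-C2 would stay longer at the saddle point. The forecaster thought that substituents on both C6 and C2 should push that distance out further. For the barrier, the forecaster reasoned that the orbital match should be good. It thought that the cyano group would make the ylide somewhat less reactive. The forecaster concluded that a ring closure releasing much energy over a low barrier should have an early transition state.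

Now I go through it myself. I start with the drawn structures. I need names for the two molecules: partner A is `[CH2-:5]/[N+:7](C)=[CH:6]/C#N`, which bears C5, C6 and N7, and partner B is `[CH2:9]=[CH:2]C(N)=O`, which bears C2 and C9. I write the whole change down as `C/[N+:7]([CH2-:5])=[CH:6]\C#N.NC(=O)[CH:2]=[CH2:9]>>C[N:7]1[CH2:5][CH2:9][C@@H:2](C(N)=O)[C@@H:6]1C#N`. C5 carries the formal negative charge and N7 the positive one. C6 bears the cyano group. C2 bears the amide group, and C9 is a plain methylene end. C5-C9 forms and C6-C2 forms. The product `CN1CC[C@@H](C(N)=O)[C@@H]1C#N` is a five-membered ring. The arrangement at the saddle point is exo, with the amide carbonyl group s-cis to the reacting C2-C9 double bond. How many stages are there? In the calculation, the path has a single stage.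

I turn to the geometry of the saddle point. I take the bond beside the two substituents. The optimised structure has C6-C2 measuring 2.59 Å at the transition state. On that distance, the forecast of 2.60 Å for C6-C2 is 0.01 Å longer than the calculated value and counts as a hit. I move to the other new bond. Here I find C5-C9 measuring 2.34 Å. The forecast of 2.20 Å for C5-C9 is 0.14 Å shorter than the calculated value and counts as a hit. I set the two side by side: C5-C9 at the transition state, 2.34 Å, is shorter than C6-C2, 2.59 Å.

How far have the bonds come? I fix the meaning of the term: the bond orders are of Wiberg's kind, in the IAO basis, at B3LYP-D3(BJ)/def2-SVP. For the pair of new bonds, the bond order of C6-C2 at the transition state, 0.17, is smaller than that of C5-C9, 0.28. As a share of the whole change, the two forming bonds have made 21% of their change in bond order on average at the transition state. Where the saddle point lies on the path: the blind forecast that the transition state would be early holds: the transition state is early.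

The energy is left. I settle the convention: what follows is electronic energy at ωB97X-D/def2-TZVP on geometries from B3LYP-D3(BJ)/def2-SVP in the gas phase wherever nothing else is named, with each barrier counted from the separated molecules. I look at the frontier orbitals, where the gap from the HOMO of partner A to the LUMO of partner B at B3LYP-D3(BJ)/def2-SVP, 4.2 eV, is smaller than the gap from the HOMO of partner B to the LUMO of partner A at B3LYP-D3(BJ)/def2-SVP, 5.5 eV. I ask what bending the two molecules costs, and the electronic distortion energy of partner B at B3LYP-D3(BJ)/def2-SVP in the gas phase, 3.2 kcal/mol, is smaller than that of partner A, 5.8 kcal/mol. Against that cost stands an electronic interaction energy of -18.0 kcal/mol between the two distorted partners at the transition state at B3LYP-D3(BJ)/def2-SVP in the gas phase. The ring closure itself comes with a reaction energy of -63.9 kcal/mol in electronic energy between the separate, relaxed molecules of the two sides at ωB97X-D/def2-TZVP//B3LYP-D3(BJ)/def2-SVP in the gas phase. Finally the height of the saddle point. The computed result is a -4.6 kcal/mol barrier in electronic energy above the separated molecules at ωB97X-D/def2-TZVP//B3LYP-D3(BJ)/def2-SVP in the gas phase. As to this height, the blind forecast of 9.0 kcal/mol for the barrier in electronic energy above the separated molecules at ωB97X-D/def2-TZVP//B3LYP-D3(BJ)/def2-SVP in the gas phase lies 13.6 kcal/mol over the calculated value.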